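What happens to the bonds in the step `[H]/N=[C:2](\N)[C:7](=C)/[CH:3]=[CH:6]\[CH3:4]>>C=[C:7]=[CH:3][CH:6]=[CH2:4].[H]/N=[CH:2]\N`, and how high is its barrier?

C2-H4 has to be made, and C4-H4 and C2-C7 have to be broken. The bonds that change in this step: a carbon-hydrogen bond forms, a carbon-carbon bond breaks, a carbon-hydrogen bond breaks, two carbon-carbon single bonds become double bonds and a carbon-carbon double bond becomes a single bond; the members of its class, steps that start from one molecule, drawn from two public data sets and recomputed here, share this pattern. The class takes in which changing bonds share an atom and leaves out all else in a structure; in size the members go up to 9 non-hydrogen atoms.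

The reactant is an open chain of five carbons, running from a methylene carbon through C7, C3 and C6 to C4. No atom in it carries a formal charge. C7 bears the methylene carbon by a double bond, and a single bond joins it to C3. Between C3 and C6 stands a double bond, drawn cis, with C7 and C4 on the same side, and each of these two carbons carries one hydrogen. C4 is a methyl carbon, and H4 is one of its three hydrogens. C2 stands off the chain as the carbon of an amidine group: joined to C7, it bears an imine nitrogen with its hydrogen and an amino nitrogen, and it has no hydrogen of its own. C3-C6 drops to a single bond, and C4-C6 and C7-C3 each rise to a double bond. At the saddle point the reacting atoms C2, C7, C3, C6, C4 and H4 form a ring of six atoms. The products are `C=[C:7]=[CH:3][CH:6]=[CH2:4]`, in which C7 stands between two double bonds and C4 is a methylene end, and formamidine, `[H]/N=[CH:2]\N`, in which C2 bears the former H4 in the place of C7.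

Measured from the minimum at the reactant end of the path, the two barriers share one level, B3LYP-D3(BJ)/def2-SVP, which also gave geometries and harmonic frequencies; the gas counts as ideal, 1 atm, 298.15 K; in this class one molecule passes through the saddle point. Zero-point energy, thermal enthalpy and entropy all change on the way up; the first two changes, and minus the temperature times the third, make the electronic barrier a free energy of activation. -3.7 kcal/mol: that is the correction of this step, whose barrier is 75.8 kcal/mol in electronic energy and 72.1 kcal/mol in free energy. Among 30 steps of this class the correction runs from -5.5 kcal/mol to -2.7 kcal/mol in four cases of five, with -4.2 kcal/mol as its median; the step told here lies inside that range. An estimate for a further step of the class: its electronic barrier with 4.2 kcal/mol taken off, give or take 1.5 kcal/mol; at least four counted steps in five bear that out. Tried on this step: 75.8 kcal/mol with 4.2 kcal/mol taken off comes to 71.6 kcal/mol; the calculation gives 72.1 kcal/mol: 0.5 kcal/mol off, inside the margin.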